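What barrier does the step `O=C1CC[N+:8](=[CH2:1])[N-:4]1.C[C:6]#[C:3]c1ccc(Cl)cc1>>C[C:6]1=[C:3](c2ccc(Cl)cc2)[N:4]2C(=O)CC[N:8]2[CH2:1]1` have at each of several levels of theory, and how far does each value lie from the value at the level of the geometry?

The bonds to be made are C1-C6 and N4-C3. C1-N8 drops to a single bond, and C6-C3, drawn triple in the alkyne, ends as a double bond. N4 and N8 stay bonded to each other. C3 keeps the chlorophenyl group and C6 keeps the methyl group, so N4 ends on the carbon with the aryl ring and C1 on the carbon with the methyl group. The product holds a new five-membered ring beside the one that carries the carbonyl group. The step drawn here, read from left to right, is a 1,3-dipolar cycloaddition of an azomethine imine to an alkyne.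

The saddle point and the minima on both sides were optimised at B3LYP-D3(BJ)/def2-SVP, and every other level is a single point on those geometries. How high is the barrier at each level, and how far apart do the two sides lie? What follows is electronic energy at B3LYP-D3(BJ)/def2-SVP in the gas phase, with each barrier counted from the separated molecules, wherever nothing else is named. The optimised saddle point stands at a 5.9 kcal/mol barrier in electronic energy above the separated molecules at B3LYP-D3(BJ)/def2-SVP in the gas phase. The single point that changes the basis set gives a 10.3 kcal/mol barrier in electronic energy above the separated molecules at B3LYP-D3(BJ)/def2-TZVP//B3LYP-D3(BJ)/def2-SVP in the gas phase. The one that keeps the basis set of the geometry gives a 5.1 kcal/mol barrier in electronic energy above the separated molecules at PBE0-D3(BJ)/def2-SVP//B3LYP-D3(BJ)/def2-SVP in the gas phase. Three single points remain, each with its own basis set. The calculation has a 9.0 kcal/mol barrier in electronic energy above the separated molecules at M06-2X/6-31G(d)//B3LYP-D3(BJ)/def2-SVP in the gas phase for the one, then a 10.5 kcal/mol barrier in electronic energy above the separated molecules at M06-2X/6-311+G(d,p)//B3LYP-D3(BJ)/def2-SVP in the gas phase for the next. The last of them comes to a 13.1 kcal/mol barrier in electronic energy above the separated molecules at M06-2X/def2-TZVP//B3LYP-D3(BJ)/def2-SVP in the gas phase.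

Now the two ends of the step, in the same order. The optimised minima give a reaction energy of -57.1 kcal/mol in electronic energy between the separate, relaxed molecules of the two sides at B3LYP-D3(BJ)/def2-SVP in the gas phase. The next single point has a reaction energy of -47.7 kcal/mol in electronic energy between the separate, relaxed molecules of the two sides at B3LYP-D3(BJ)/def2-TZVP//B3LYP-D3(BJ)/def2-SVP in the gas phase. After it stands a reaction energy of -65.9 kcal/mol in electronic energy between the separate, relaxed molecules of the two sides at PBE0-D3(BJ)/def2-SVP//B3LYP-D3(BJ)/def2-SVP in the gas phase. The remaining three have a reaction energy of -59.0 kcal/mol in electronic energy between the separate, relaxed molecules of the two sides at M06-2X/6-31G(d)//B3LYP-D3(BJ)/def2-SVP in the gas phase, then a reaction energy of -54.1 kcal/mol in electronic energy between the separate, relaxed molecules of the two sides at M06-2X/6-311+G(d,p)//B3LYP-D3(BJ)/def2-SVP in the gas phase. The list closes with a reaction energy of -51.7 kcal/mol in electronic energy between the separate, relaxed molecules of the two sides at M06-2X/def2-TZVP//B3LYP-D3(BJ)/def2-SVP in the gas phase.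

What remains is the distance of each barrier from the value at the level of the geometry. Beginning with the change of basis set, going from B3LYP-D3(BJ)/def2-SVP to B3LYP-D3(BJ)/def2-TZVP//B3LYP-D3(BJ)/def2-SVP, in electronic energy in the gas phase, raises the barrier, counted from the separated molecules, by 4.4 kcal/mol. At the basis set of the geometry, going from B3LYP-D3(BJ)/def2-SVP to PBE0-D3(BJ)/def2-SVP//B3LYP-D3(BJ)/def2-SVP, in electronic energy in the gas phase, moves the barrier, counted from the separated molecules, by 0.8 kcal/mol: the two values count as about the same. Of the remaining three, the shift for the one is this: going from B3LYP-D3(BJ)/def2-SVP to M06-2X/6-31G(d)//B3LYP-D3(BJ)/def2-SVP, in electronic energy in the gas phase, raises the barrier, counted from the separated molecules, by 3.1 kcal/mol. With the next basis set, going from B3LYP-D3(BJ)/def2-SVP to M06-2X/6-311+G(d,p)//B3LYP-D3(BJ)/def2-SVP, in electronic energy in the gas phase, raises the barrier, counted from the separated molecules, by 4.6 kcal/mol. And with the last, going from B3LYP-D3(BJ)/def2-SVP to M06-2X/def2-TZVP//B3LYP-D3(BJ)/def2-SVP, in electronic energy in the gas phase, raises the barrier, counted from the separated molecules, by 7.2 kcal/mol.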